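`O=[C:2]=[CH:8]/[CH:7]=[CH:1]\[CH:3]=[CH:6]\OC(F)(F)F`

Notes to self on this ketene ring closure. Start with the groups. C6 carries the trifluoromethoxy group, joined through its oxygen, and one hydrogen. C2 is the ketene carbon, and it carries the oxygen. C8, C7, C1 and C3 lie between these two ends, and each has one hydrogen and no other substituent. The reaction as drawn: `O=[C:2]=[CH:8]/[CH:7]=[CH:1]\[CH:3]=[CH:6]\OC(F)(F)F>>O=[C:2]1[CH:8]=[CH:7][CH:1]=[CH:3][C@H:6]1OC(F)(F)F`.

Walk along the chain on the left. C2 is double-bonded to C8, C8 single-bonded to C7, C7 double-bonded to C1, C1 single-bonded to C3, and C3 double-bonded to C6. That makes three carbon-carbon double bonds alternating with two single bonds, and the carbon-oxygen double bond at C2 comes on top. The double bond between C7 and C1 is drawn cis, with C8 and C3 on the same side. Across the double bond between C3 and C6, C1 and the group's oxygen are drawn trans.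

What has to change to get from left to right? The two ends of the chain join. C2-C6 is the one new bond, and it closes a six-membered ring of C2, C8, C7, C1, C3 and C6. Nothing breaks, and no hydrogen changes atom. The double bonds move one place along the chain instead. C8-C7 and C1-C3 rise to double bonds, while C2-C8, C7-C1 and C3-C6 drop to single bonds. In the product C2 is a ring ketone carbon bonded to C8 and C6. C6 now holds four different substituents: hydrogen, the group's oxygen, C2 and C3. It is a stereocentre, drawn with one configuration.

How high is the barrier to this closure?

No structure was relaxed in a solvent: each number there rests on single points at the gas-phase geometries and is set against the gas phase; energies are electronic, at B3LYP-D3(BJ)/def2-SVP, the barrier counted from the minimum at the reactant end of the path; 0.5 kcal/mol or less counts as about the same. In the calculation the closure through C2-C6 has a barrier of 7.3 kcal/mol in the gas phase. In the conductor-like model acetonitrile lowers the barrier by 0.6 kcal/mol and toluene lowers it by 0.3 kcal/mol: the second counts as about the same as in the gas phase. In SMD acetonitrile lowers the barrier by 0.8 kcal/mol and toluene lowers it by 0.5 kcal/mol: the second counts as about the same as in the gas phase. Which of the two continuum models is used, the conductor-like one or SMD, moves the barrier by no more than 0.5 kcal/mol for either solvent. The trifluoromethoxy group stays on C6 throughout, and the oxygen stays on C2. Charges are IAO charges. The labelled atoms are the six carbons of the chain as drawn, C2, C8, C7, C1, C3 and C6: at them C2-C6 forms, C8-C7 and C1-C3 rise to double bonds, and C2-C8, C7-C1 and C3-C6 drop to single bonds. Signs aside, the labelled atoms bear 0.21 e less charge at the transition state than at the reactant end of the path. Take 100 steps computed alike whose labelled atoms bear over 0.10 e less charge, signs aside, at the transition state: acetonitrile in the conductor-like model lowers the barrier in 31 of them, leaves it about the same in 35 and raises it in 34; this step is among the 31 with the lower barrier; in SMD acetonitrile lowers this step's barrier.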